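`C[Si](C)(C)[C:4]1=[CH:9][C@H:6]2[CH:8]=[CH:3][C@@H:11]1[CH2:7][CH2:1]2`

Note to self, reading the drawing: a trimethylsilyl group sits on C4, an alkene carbon bonded to the bridgehead C11, and the other carbon of that alkene, C9, carries one hydrogen and is bonded to the bridgehead C6. The step as drawn: `C[Si](C)(C)[C:4]1=[CH:9][C@H:6]2[CH:8]=[CH:3][C@@H:11]1[CH2:7][CH2:1]2>>C[Si](C)(C)[c:4]1[cH:9][cH:6][cH:8][cH:3][cH:11]1.[CH2:7]=[CH2:1]`. The step drawn here, read from left to right, is a retro-Diels-Alder loss of an alkene from a bicyclooctadiene to an arene. The left side is one molecule, the silyl-substituted bicyclooctadiene. Its bridgeheads C6 and C11 each carry one hydrogen and are linked by three bridges: the alkene C9-C4, the alkene C3-C8 and the saturated C7-C1. C8 and C3 each carry one hydrogen, C4 carries none, and C7 and C1 are both methylene carbons. The right side is two molecules: trimethylsilylbenzene, whose ring is built from both alkene bridges and both bridgeheads, and ethene, built from C7 and C1. Two bonds break: C6-C1 and C11-C7. C7-C1 rises to a double bond. C6-C9, C6-C8, C4-C11 and C11-C3, each single on the left, gain double-bond character as ring bonds of the arene. C9-C4 and C3-C8, each double on the left, are ring bonds of the arene on the right. The energies are electronic, in the gas phase; a reaction energy is the difference between the separate, relaxed molecules of the two sides; the two levels differ in how the energy is computed, not in the structures: the geometries are those of B3LYP-D3(BJ)/def2-SVP. The reaction energy of this step is -8.1 kcal/mol at B3LYP/def2-SVP, -0.6 kcal/mol at B3LYP-D3(BJ)/def2-SVP: a shift of +7.5 kcal/mol. For this class (149 counted steps), the same change of level shifts the reaction energy by +8.0 kcal/mol in the median, by +7.2 kcal/mol to +9.4 kcal/mol in eight of ten; this step is among those counted and lies inside that span. For a further step of this class, the class's rule gives that step's reaction energy at B3LYP-D3(BJ)/def2-SVP as the one at B3LYP/def2-SVP plus 8.0 kcal/mol, usually to within 1.4 kcal/mol, as far as that span reaches from the median; what the margin covers is the shift's spread among the counted steps, not the error of either level. On this step: -8.1 kcal/mol plus 8.0 kcal/mol gives -0.1 kcal/mol; the calculation at B3LYP-D3(BJ)/def2-SVP has -0.6 kcal/mol; the difference, 0.5 kcal/mol, is inside the margin.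

How often such an estimate holds was counted on some computed cases of the class; for further cases it may hold less often.

B3LYP-D3(BJ)/def2-SVP puts this step's reaction energy too low: on the same geometries ωB97M-V/def2-TZVP gives +3.2 kcal/mol. In electronic energy the step is therefore uphill, not downhill.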